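Which bonds have to be made and broken in `C[C:2](=[O:10])[CH:5]=[C:6]=[O:3].Clc1ccc([C:7]#[CH:8])cc1>>C[c:2]1[o:10][cH:8][c:7](-c2ccc(Cl)cc2)[c:6](=[O:3])[cH:5]1`, and what stands on each side of the step?

Two bonds have to be made, O10-C8 and C6-C7, and the drawing marks none to be broken. The step drawn here, read from left to right, is a [4+2] cycloaddition of an alpha-oxoketene with an alkyne to a 4H-pyran-4-one.

Take the two reactants in turn. The first, `C[C:2](=[O:10])[CH:5]=[C:6]=[O:3]`, is the alpha-oxoketene: the carbonyl carbon C2 carries O10 and a methyl group and is joined to C5, which bears one hydrogen. C5 is double-bonded to the ketene carbon C6, and C6 is double-bonded to O3. The second, `[CH:8]#[C:7]c1ccc(Cl)cc1`, is the alkyne: C7 and C8 share a triple bond, C8 bears one hydrogen, and C7 bears a phenyl ring with chlorine para to the alkyne.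

The product, `C[c:2]1[cH:5][c:6](=[O:3])[c:7](-c2ccc(Cl)cc2)[cH:8][o:10]1`, is a six-membered ring with one oxygen in it. Its ring runs O10, C2, C5, C6, C7, C8 and back to O10, with four of these atoms from the alpha-oxoketene and two from the alkyne. Outside the ring, O3 stands on C6, the methyl group on C2 and the chlorophenyl group on C7.

The new bond O10-C8 joins the carbonyl oxygen to the hydrogen-bearing end of the alkyne, and the new bond C6-C7 joins the ketene carbon to the aryl-bearing end. O10-C2 drops to a single bond. C5-C6 drops to a single bond as well. C2-C5 rises to a double bond. C8-C7, a triple bond on the reactant side, drops to a double bond.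

By reaction energy is meant the difference between the separate, relaxed molecules of the two sides; the two levels differ in how the energy is computed, not in the structures: the geometries are those of B3LYP-D3(BJ)/def2-SVP; the energies are electronic, in the gas phase. This step's reaction energy is -55.0 kcal/mol at B3LYP/def2-SVP and -62.2 kcal/mol at B3LYP-D3(BJ)/def2-SVP; the shift is -7.2 kcal/mol. Within the class, over 277 counted steps, the median shift is -6.0 kcal/mol, with eight of ten between -7.2 kcal/mol and -4.8 kcal/mol; this step, one of those counted, lies at the lower end of that span. On a further step of the class, the class's rule gives that step's reaction energy at B3LYP-D3(BJ)/def2-SVP as the one at B3LYP/def2-SVP less 6.0 kcal/mol, give or take 1.2 kcal/mol, as far as that span reaches from the median; the margin tells how well the one level can stand in for the other in this class, not how accurate either is. Worked on this step, -55.0 kcal/mol less 6.0 kcal/mol makes -61.0 kcal/mol, where B3LYP-D3(BJ)/def2-SVP gives -62.2 kcal/mol, a gap of 1.2 kcal/mol, inside the margin.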